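Student: Seeing only the drawn structures, how high would one put the barrier of this hydrogen shuffle, and what does the saddle point look like?

Tutor: Let me begin with somebody who had exactly that view and nothing else. On seeing the structures, the forecaster thought of a double hydrogen transfer inside one molecule. The forecaster pictured one hydrogen handed over as a hydride and the other as a proton. The forecaster judged the oxygen-to-nitrogen transfer to be comfortable. The carbon-to-carbon transfer was expected to be awkward, since the forecaster reasoned that the two carbons are held apart by a single carbon and that the hydrogen would have to sit in a bent arrangement with poor overlap. From that the forecaster inferred the height of the barrier. The forecaster argued that both hydrogens should sit roughly between their old and their new partners. The carbon-hydrogen bond was expected to be stretched further than the oxygen-hydrogen bond, because the forecaster held that a shift between two carbons needs more elongation.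

Now the structures themselves. The reactant is `[H]/[N:9]=[C:1](\O)C(C)[CH:8](N)[OH:4]` and the product is `CC([CH:1](O)[NH2:9])[C:8](N)=[O:4]`. Between these two pictures C8-H8 breaks and C1-H8 forms. Likewise O4-H4 breaks and N9-H4 forms. The bond C8-O4 rises to a double bond, and C1-N9 drops to a single bond. The reacting atoms form a ring of six atoms at the transition state.

For the distances, the calculation gives 1.76 Å for C1-H8 and 1.05 Å for N9-H4 and 1.40 Å for C8-H8 and 1.74 Å for O4-H4 at the transition state. To put these side by side with the reactant and the product we need a scale: by bond order is meant the Wiberg bond order in the IAO basis, by charge the IAO charge, at B3LYP-D3(BJ)/def2-SVP on the data set's geometries. On the hydrogen between oxygen and nitrogen the calculation finds that O4-H4 stands at 88% of its change in bond order at the transition state, and N9-H4 stands at 84% of its change in bond order. On the hydrogen between the two carbons it finds that C8-H8 stands at 43% of its change in bond order, and C1-H8 stands at 28% of its change in bond order. Comparing the two breaking bonds, the bond order of C8-H8 at the transition state, 0.52, is larger than that of O4-H4, 0.13. The two skeletal bonds of the ring appear as C8-O4 with a bond order of 1.37 at the transition state and C1-N9 with a bond order of 1.34. The hydrogen held between the carbons carries a charge of -0.11 e on H8, while its companion carries a charge of 0.29 e on H4. Over the whole set, on average the four forming and breaking bonds stand at 61% of their change in bond order.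

Then your question about height. A word on convention: energies are given in electronic energy at B3LYP-D3/TZVP in the gas phase, unless something else is named, and a barrier is counted from the reactant as the data set optimised it on its own. The energies are the RGD1 data set's own, at B3LYP-D3/TZVP; the set assigned the saddle point to this reaction with a trained classifier and reports no path followed from it at a DFT level; bond orders and charges are ours, at B3LYP-D3(BJ)/def2-SVP on the data set's geometries. The calculation gives a barrier of 53.9 kcal/mol in electronic energy at B3LYP-D3/TZVP in the gas phase (above the reactant as the data set optimised it on its own). Between the two sides it gives a reaction energy of -16.0 kcal/mol in electronic energy at B3LYP-D3/TZVP in the gas phase (between the molecules of the two sides, each as the data set optimised it on its own). For the way back it gives a reverse barrier of 69.9 kcal/mol in electronic energy at B3LYP-D3/TZVP in the gas phase (above the product as the data set optimised it on its own).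

Now we can go through the guesses one at a time. On the height: the blind forecast of 45.0 kcal/mol for the barrier in electronic energy at B3LYP-D3/TZVP in the gas phase (above the reactant as the data set optimised it on its own) came out 8.9 kcal/mol too low. On the carbon-hydrogen bond that breaks: the blind forecast of 1.35 Å for C8-H8 at the transition state came out 0.05 Å too short, which counts as a hit. On the oxygen-hydrogen bond that breaks: the forecast of 1.20 Å for O4-H4 came out 0.54 Å too short. So the guess that the carbon-hydrogen bond would be stretched further than the oxygen-hydrogen bond does not hold. On the look of the saddle point: the blind forecast that the transition state would be central does not hold: the saddle point is late.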